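B: How high is the climb that takes this open chain to its ring?

A: We start from the drawing: `C/[CH:6]=[CH:5]/[CH-:8][N+:9]#[C:7]c1ccccc1>>C[C@@H:6]1[CH:5]=[CH:8][N:9]=[C:7]1c1ccccc1`. The step drawn here, read from left to right, is a 1,5-electrocyclisation of a C-vinyl nitrile ylide.

B: Read the chain for me. What sits where?

A: A methyl group stands on C6, and C6 is double-bonded to C5. C5 is singly bonded to C8, which carries the negative formal charge. C8 is joined to N9, which carries the positive one. N9 is triple-bonded to C7, and C7 bears the phenyl ring.

B: And the product?

A: The drawn product is neutral and has a ring of five atoms. Its members, in order, are C7, N9, C8, C5 and C6. One new bond forms, C7-C6, at the two ends of the chain. C5-C6 drops to a single bond, C8-C5 rises to a double bond and C7-N9 drops from a triple to a double bond. In the product, C6 is a stereocentre bearing the methyl group and a hydrogen.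

B: How close do the two ends come at the saddle point?

A: The optimised structure has C7-C6 measuring 2.43 Å at the transition state, against C7-C6 measuring 1.52 Å at the product end of the path.

B: How far has that new bond come in electronic terms?

A: The bond orders are of Wiberg's kind, in the IAO basis and the charges are IAO charges, at B3LYP-D3(BJ)/def2-SVP. The saddle point shows a C7-C6 bond order of 0.32 at the transition state. C7-C6 stands at 25% of its change in bond order. This is an early transition state.

B: What about the bonds inside the chain, including C8-N9, which is drawn single on both sides?

A: The calculation has a C5-C6 bond order of 1.53 at the transition state and a C8-C5 bond order of 1.35. Beside them stands a C8-N9 bond order of 1.40.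

B: The formal charges stand on C8 and N9. What charge do the two atoms of the new bond carry?

A: For the phenyl-bearing end, the computed values are C7 with a charge of -0.07 e at the reactant end of the path and C7 with a charge of 0.01 e at the transition state. For the methyl-bearing end, they are C6 with a charge of -0.13 e at the reactant end of the path and C6 with a charge of -0.14 e at the transition state.

B: Does anything stand between the chain and the ring along the way?

A: The path has a single stage.

B: Then back to my question: how high is the climb?

A: Here the level is ωB97M-V/def2-TZVP//B3LYP-D3(BJ)/def2-SVP in the gas phase, energies are told in electronic energy and a barrier is measured from the reactant at its lowest located minimum, save where something else is named. With the saddle point and the minima on both sides kept as optimised at B3LYP-D3(BJ)/def2-SVP, the barrier in electronic energy above the reactant at its lowest located minimum in the gas phase comes to 12.0 kcal/mol at B3LYP-D3(BJ)/def2-SVP, 11.4 kcal/mol at B3LYP-D3(BJ)/def2-TZVP, 11.6 kcal/mol at M06-2X/6-311+G(d,p), 11.6 kcal/mol at ωB97X-D/def2-SVP and 9.2 kcal/mol at ωB97M-V/def2-TZVP.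

B: What does a continuum of acetonitrile do to it?

A: At B3LYP-D3(BJ)/def2-SVP, in electronic energy, the SMD (solvation model based on density) continuum model of acetonitrile in place of the gas phase moves the barrier, counted from the reactant at its lowest located minimum, by 0.2 kcal/mol: the two values count as about the same.

B: And where does the step end?

A: The calculation closes the step with a reaction energy of -48.5 kcal/mol at ωB97M-V/def2-TZVP//B3LYP-D3(BJ)/def2-SVP in the gas phase, in electronic energy, between the reactant and the product, each at its lowest located minimum.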